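The bonds to be made and broken carry their atom labels in the reaction as drawn, `C/[C:9](N[C:8](O)=[O:6])=[CH:3]/N>>C[C@:9]12N[C@@:8]1(O)[O:6][C@H:3]2N`. Sorted by what happens to the bonds, this step stands with steps that start from one molecule, from a public data set, recomputed at one level, in which likewise a carbon-carbon bond forms, a carbon-oxygen bond forms, a carbon-carbon double bond becomes a single bond and a carbon-oxygen double bond becomes a single bond. For the class it counts which bonds change and which of them share an atom, nothing else in the molecule; no member has more than 9 non-hydrogen atoms. The reactant is a single open-chain molecule, a carbamic acid whose nitrogen stands on a carbon of an enamine. C9 carries a methyl group and that nitrogen, and a double bond joins it to C3, which bears one hydrogen and an amino group. The same nitrogen links C9 to C8, the carbonyl carbon of the acid, which carries a hydroxyl group besides its double bond to O6. Two bonds have to form: C8-C9 joins the carbonyl carbon to the methyl-bearing alkene carbon, and C3-O6 joins the carbonyl oxygen to the other alkene carbon. In the same step C9-C3 drops to a single bond, and C8-O6 drops to a single bond. The product is a fused bicycle: a three-membered ring of C8, C9 and the nitrogen shares the new C8-C9 bond with a four-membered ring of C8, C9, C3 and O6. Each of C9, C8 and C3 now has four single bonds, and O6 is a ring oxygen bridging C8 and C3. B3LYP-D3(BJ)/def2-SVP, gas phase, for energies, geometries and harmonic frequencies alike; in this class one molecule passes through the saddle point, and both barriers count from the minimum at the reactant end of the path. The zero-point energy is the vibrational energy left at absolute zero; the saddle point's share less the starting point's is added to the electronic barrier. For this step the calculation gives 78.2 kcal/mol in electronic energy and 76.0 kcal/mol with zero-point energy: its correction is -2.2 kcal/mol. The class is counted over 107 steps: their median correction is -1.6 kcal/mol, and four in five of them fall between -2.5 kcal/mol and -1.0 kcal/mol; the step told here lies inside that range. To estimate a further step of this class, take 1.6 kcal/mol off its electronic barrier and expect to be within 0.9 kcal/mol, as for at least four in five counted steps. For this step the median correction gives 76.6 kcal/mol, the computed barrier 76.0 kcal/mol: a gap of 0.6 kcal/mol, inside the margin.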